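The bonds to be made and broken are named by the atom labels of the reaction as drawn: `C[C:9](O)=[O:1].C#[C:7][C:3](=O)[OH:4]>>C#[C:7][C:9](C)(O)[OH:1].O=[C:3]=[O:4]`. What changes in this step is this: a carbon-carbon bond forms, a hydrogen-oxygen bond forms, a carbon-carbon bond breaks, a hydrogen-oxygen bond breaks, a carbon-oxygen single bond becomes a double bond and a carbon-oxygen double bond becomes a single bond; the class of this step holds steps that start from two molecules, taken from a public data set and computed anew, that share one pattern of such changes with it. Of a structure only the changing bonds, and which of them have an atom in common, decide on membership; 10 non-hydrogen atoms is the largest member's size.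

Which molecules meet? One is acetic acid, where C9 is the carboxyl carbon, bearing a methyl group, a hydroxyl group and the double bond to O1. The other is propiolic acid, where C3 is the carboxyl carbon, C7 is the alkyne carbon attached to it, and H4 is the hydroxyl hydrogen on O4.

What happens at the carbons? C9-C7 forms and C3-C7 breaks, which hands the alkynyl group from C3 to C9. C9-O1 drops to a single bond.

What happens at the hydrogen? O4-H4 breaks and O1-H4 forms, which carries H4 from the hydroxyl oxygen of one acid to the carbonyl oxygen of the other. C3-O4 rises to a double bond.

What shape do the reacting atoms take at the saddle point? They form a ring of six atoms.

What is new in the products? C9 now bears the alkynyl group, the methyl group and two hydroxyl groups, one of them O1 with the former H4, which makes a geminal diol. C3 has lost its carbon substituent and departs as carbon dioxide, with two double bonds to oxygen.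

Barriers from the separated molecules, in electronic energy, in the gas phase, on geometries optimised at B3LYP-D3(BJ)/def2-SVP.

+1.0 kcal/mol: by so much this step's barrier moves from M06-2X/def2-TZVP, 43.4 kcal/mol, to ωB97M-V/def2-TZVP, 44.4 kcal/mol. For that change the class's median is +1.4 kcal/mol over 119 steps computed alike; eight of ten lie between -0.2 kcal/mol and +2.2 kcal/mol; this step lies inside that span. The class moves by +1.4 kcal/mol in the median, by less than its allowance; on a single step the median may help or not; what carries over to a next step computed alike is the barrier at M06-2X/def2-TZVP plus the class's median, with an allowance of 1.6 kcal/mol, as an estimate of the barrier at ωB97M-V/def2-TZVP: in the class itself that held for eight of ten or more of the steps. Left as it stands, this step's 43.4 kcal/mol at M06-2X/def2-TZVP lies 1.0 kcal/mol from its barrier at ωB97M-V/def2-TZVP; once the median is added the distance is 0.4 kcal/mol (the sum: 44.8 kcal/mol): within the allowance. This step is itself among the 119 steps counted.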